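In `Br/[CH:5]=[CH:7]/[CH:4]=[CH2:2].O=C1C=CC(=O)[CH:1]=[C:9]1Br>>O=C1C=CC(=O)[C@@H:1]2[CH2:2][CH:4]=[CH:7][C@@H:5](Br)[C@:9]12Br`, a bromine atom sits on C5, at one end of the open chain, and a second bromine atom sits on C9 in the ring. C9 and C1 are the two carbons of one ring double bond, and each of them stands next to a carbonyl carbon. C1 carries hydrogen. C2, at the other end of the chain, is a methylene end.

As drawn, from left to right, this step is a Diels-Alder reaction.

Which bonds must change? C2-C1 and C5-C9 are the two new bonds. C4-C7 rises to a double bond, while C2-C4, C7-C5 and C1-C9 each drop to a single bond. The new ring of the product holds C1, C2, C4, C7, C5 and C9, and the two bromine atoms stay on C5 and C9, now neighbours.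

Where does the calculation stand? The saddle point and the minima on both sides were optimised at B3LYP-D3(BJ)/def2-SVP, and every other level is a single point on those geometries. At the saddle point the reacting atoms form a ring of six atoms, and the transition state is exo.

What is open is how high the barrier is over these structures, and how far its value differs from level to level. Here the level is B3LYP-D3(BJ)/def2-SVP in the gas phase, energies are told in electronic energy and a barrier is measured from the separated molecules, save where something else is named.

What does each other level do to the barrier? The level that keeps the basis set of the geometry's own level comes up now. Set against B3LYP-D3(BJ)/def2-SVP, B3LYP/def2-SVP//B3LYP-D3(BJ)/def2-SVP raises the barrier, counted from the separated molecules, by 14.2 kcal/mol; both barriers are in electronic energy in the gas phase. Next the basis set changes and the functional stays. Set against B3LYP-D3(BJ)/def2-SVP, B3LYP-D3(BJ)/def2-TZVP//B3LYP-D3(BJ)/def2-SVP raises the barrier, counted from the separated molecules, by 3.9 kcal/mol; both barriers are in electronic energy in the gas phase. From here the basis set stays and the functional changes: set against B3LYP-D3(BJ)/def2-SVP, M06-2X/def2-TZVP//B3LYP-D3(BJ)/def2-SVP raises the barrier, counted from the separated molecules, by 6.7 kcal/mol; both barriers are in electronic energy in the gas phase. With the remaining functional on that basis set, set against B3LYP-D3(BJ)/def2-SVP, PBE0-D3(BJ)/def2-TZVP//B3LYP-D3(BJ)/def2-SVP moves the barrier, counted from the separated molecules, by 1.0 kcal/mol: the two values count as about the same; both barriers are in electronic energy in the gas phase.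

What, then, are the barriers themselves, in the same order of levels? The geometry's own level has a barrier that comes to 9.7 kcal/mol in electronic energy above the separated molecules at B3LYP-D3(BJ)/def2-SVP in the gas phase. The level on the same basis set has a barrier that comes to 23.9 kcal/mol in electronic energy above the separated molecules at B3LYP/def2-SVP//B3LYP-D3(BJ)/def2-SVP in the gas phase. With the basis set changed comes a barrier that comes to 13.6 kcal/mol in electronic energy above the separated molecules at B3LYP-D3(BJ)/def2-TZVP//B3LYP-D3(BJ)/def2-SVP in the gas phase. The next functional brings a barrier that comes to 16.4 kcal/mol in electronic energy above the separated molecules at M06-2X/def2-TZVP//B3LYP-D3(BJ)/def2-SVP in the gas phase. The list closes with a barrier that comes to 10.7 kcal/mol in electronic energy above the separated molecules at PBE0-D3(BJ)/def2-TZVP//B3LYP-D3(BJ)/def2-SVP in the gas phase.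

How far apart do the two sides of the step lie? The geometry's own level has a -43.1 kcal/mol reaction energy in electronic energy between the separate, relaxed molecules of the two sides at B3LYP-D3(BJ)/def2-SVP in the gas phase. Its neighbour on the same basis set has a -28.8 kcal/mol reaction energy in electronic energy between the separate, relaxed molecules of the two sides at B3LYP/def2-SVP//B3LYP-D3(BJ)/def2-SVP in the gas phase. The changed basis set brings a -34.8 kcal/mol reaction energy in electronic energy between the separate, relaxed molecules of the two sides at B3LYP-D3(BJ)/def2-TZVP//B3LYP-D3(BJ)/def2-SVP in the gas phase. The next functional has a -40.8 kcal/mol reaction energy in electronic energy between the separate, relaxed molecules of the two sides at M06-2X/def2-TZVP//B3LYP-D3(BJ)/def2-SVP in the gas phase. The remaining one closes with a -44.6 kcal/mol reaction energy in electronic energy between the separate, relaxed molecules of the two sides at PBE0-D3(BJ)/def2-TZVP//B3LYP-D3(BJ)/def2-SVP in the gas phase.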